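What happens, bond by bond, in `O[O:6][CH2:3][CH:7](O)[CH3:8]>>O[O:6][CH:7](O)[CH2:3][CH3:8]`, and how much energy does it take?

Good question; begin with what the drawing tells you. On the left, C3 is a methylene carbon carrying the hydroperoxy group through O6. Its neighbour C7 carries a hydroxyl group and the methyl carbon C8. On the right, C7 carries the hydroxyl group and the hydroperoxy group, while C3 carries C8 and has become the middle carbon of a propyl chain. The methyl group and the hydroperoxy group have traded places. So C3-C8 and C7-O6 form, and C7-C8 and C3-O6 break: two bonds of each kind.

What would one expect from these structures alone? The forecaster reasoned that C3-O6 would loosen first and put positive charge on C3. The methyl group should then slide from C7 to C3, because the hydroxyl lone pair should stabilise the positive charge growing at C7. Only after that would O6 swing over to C7 and close C7-O6. The breaking of C7-C8 should therefore run ahead of the forming of C7-O6. The forecaster pictured a central transition state. The path was expected to run in two stages, an ionisation with methyl shift and then recombination of the peroxide oxygen at C7. The forecaster reasoned that charge separation with a weak leaving group and a migrating methyl would cost a great deal of energy.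

Now let us walk along the path with the calculation. Two conventions come along: the level is B3LYP-D3(BJ)/def2-SVP in the gas phase and the energies are given in electronic energy, unless something else is named; a barrier is counted from the minimum at the reactant end of the path. Also, the bond orders are of Wiberg's kind, in the IAO basis.

Look at the four bonds around C3 and C7: 3% into the stretch of the path in which the bonds change, the electronic energy at B3LYP-D3(BJ)/def2-SVP in the gas phase stands at 32.2 kcal/mol above the minimum at the reactant end of the path; C3-C8 is 2.39 Å long (bond order 0.03), C7-O6 is 2.44 Å long (0.02), C7-C8 is 1.81 Å long (0.89), C3-O6 is 1.61 Å long (0.86).

Where does the transition state lie? The transition state comes at 44% of the stretch of the path in which the bonds change. The blind forecast that the transition state would be central holds: judged by how far the bond changes have come at the transition state, 49% on average (under 40% early, over 60% late), the transition state is central; the per cent of the stretch says where it lies on the way, which is another measure.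

How high is that pass? The calculation finds a barrier in electronic energy above the minimum at the reactant end of the path at ωB97M-V/def2-TZVP//B3LYP-D3(BJ)/def2-SVP in the gas phase that comes to 97.9 kcal/mol. Beside it stands a barrier in electronic energy above the minimum at the reactant end of the path at B3LYP-D3(BJ)/def2-SVP in the gas phase that comes to 93.9 kcal/mol. On the height of the climb, the blind forecast of 55.0 kcal/mol for the barrier in electronic energy above the minimum at the reactant end of the path at B3LYP-D3(BJ)/def2-SVP in the gas phase lies 38.9 kcal/mol under the calculated value.

Do the bonds change together or one after the other? The blind forecast that C7-C8 would change before C7-O6 along the path holds: along the path C7-C8 changes before C7-O6. Along the path C3-O6 changes before C7-O6. Take the pair on C7: C7-C8 reaches half of its change at 35% of the stretch of the path in which the bonds change, and C7-O6 reaches half of its change at 64% of that stretch. As for the shape of the path, the blind forecast that the path would run in two stages does not hold: the path runs in one stage.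

Next, look at C7-O6 and C3-C8 once more: 77% into the stretch of the path in which the bonds change, the electronic energy at B3LYP-D3(BJ)/def2-SVP in the gas phase stands at 47.3 kcal/mol above the minimum at the reactant end of the path; C3-C8 is 1.70 Å long (bond order 0.93), C7-O6 is 2.03 Å long (0.58), C7-C8 is 2.36 Å long (0.03), C3-O6 is 2.33 Å long (0.02).

The point at 77% of that stretch is not the path's end: its energy stands 55.3 kcal/mol above the minimum at the product end of the path. The step comes with a -8.0 kcal/mol reaction energy in electronic energy between the minima at the two ends of the path at B3LYP-D3(BJ)/def2-SVP in the gas phase.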